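Before any number is accepted, what do the drawn structures themselves say? The reactant `C[C:6](=O)[CH:9](N)[C:1](=O)[OH:5]` has a central carbon, C9, which carries an amino group, a hydrogen and two carbonyl carbons. One of these, C6, belongs to an acetyl group and bears a methyl group. The other, C1, belongs to the carboxylic acid group and bears the hydroxyl oxygen O5. The products are `N[CH:9]=[C:1]=O` and `C[C:6](=O)[OH:5]`.

Which bonds have to change to get there? The hydroxyl oxygen ends up on the acetyl carbon, so C6-O5 forms. The acetyl group leaves the central carbon, so C9-C6 breaks. The acid carbon gives up its hydroxyl group, so C1-O5 breaks. What remains is the pair C9 and C1, where C9-C1 rises to a double bond. At the saddle point the reacting atoms C6, O5, C1 and C9 form a ring of four atoms.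

What must be known about an energy before it can be read? Its level, its medium, its kind and its zero. The convention is this: unless something else is named, an energy here is an electronic energy at B3LYP-D3(BJ)/def2-SVP in the gas phase, and a barrier is counted from the minimum at the reactant end of the path. The saddle point and the minima on both sides were optimised at B3LYP-D3(BJ)/def2-SVP, and every other level is a single point on those geometries.

How high is the climb, and how does the number move when the level is changed? For the climb, the barrier in electronic energy above the minimum at the reactant end of the path in the gas phase, always with the saddle point and the minima on both sides as optimised at B3LYP-D3(BJ)/def2-SVP, comes to 72.1 kcal/mol at B3LYP-D3(BJ)/def2-SVP, 72.4 kcal/mol at B3LYP/def2-SVP, 73.2 kcal/mol at M06-2X/def2-TZVP and 72.1 kcal/mol at ωB97M-V/def2-TZVP.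

And what separates the two ends of the path? At the geometry's own level the calculation gives a 31.6 kcal/mol reaction energy in electronic energy between the minima at the two ends of the path at B3LYP-D3(BJ)/def2-SVP in the gas phase. Next comes a 30.2 kcal/mol reaction energy in electronic energy between the minima at the two ends of the path at B3LYP/def2-SVP//B3LYP-D3(BJ)/def2-SVP in the gas phase. A further single point gives a 31.7 kcal/mol reaction energy in electronic energy between the minima at the two ends of the path at M06-2X/def2-TZVP//B3LYP-D3(BJ)/def2-SVP in the gas phase. The remaining one gives a 32.4 kcal/mol reaction energy in electronic energy between the minima at the two ends of the path at ωB97M-V/def2-TZVP//B3LYP-D3(BJ)/def2-SVP in the gas phase.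

Now the shifts of the barrier against the geometry's own level, in the same order. According to the calculation, in electronic energy in the gas phase, the change from B3LYP-D3(BJ)/def2-SVP to B3LYP/def2-SVP//B3LYP-D3(BJ)/def2-SVP moves the barrier, counted from the minimum at the reactant end of the path, by 0.3 kcal/mol, which counts as about the same. Then, in electronic energy in the gas phase, the change from B3LYP-D3(BJ)/def2-SVP to M06-2X/def2-TZVP//B3LYP-D3(BJ)/def2-SVP raises the barrier, counted from the minimum at the reactant end of the path, by 1.1 kcal/mol. Finally, in electronic energy in the gas phase, the change from B3LYP-D3(BJ)/def2-SVP to ωB97M-V/def2-TZVP//B3LYP-D3(BJ)/def2-SVP moves the barrier, counted from the minimum at the reactant end of the path, by 0.0 kcal/mol, which counts as about the same.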